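Look at what sits on the reacting atoms in this drawing: `Clc1ccccc1/[CH:9]=[S+:6]/[O-:8].FC(F)(F)[C:2]#[CH:7]>>FC(F)(F)[C:2]1=[CH:7][O:8][S:6][C@@H:9]1c1ccccc1Cl`. C9 carries one hydrogen and a phenyl ring with a chlorine on the ring carbon next to the point of attachment, and you see it double-bonded to S6. S6 bears a formal plus charge and holds O8, which bears a formal minus charge. On the other side, C2 carries the trifluoromethyl group and C7 a single hydrogen, and a triple bond joins the two.

The step drawn here, read from left to right, is a 1,3-dipolar cycloaddition of a sulfine (a thiocarbonyl oxide) to an alkyne. Partner A is `[O-:8]/[S+:6]=[CH:9]/c1ccccc1Cl`, which bears S6, O8 and C9, and partner B is `[CH:7]#[C:2]C(F)(F)F`, which bears C2 and C7.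

Which bonds have to change? Two bonds form, C9-C2 and O8-C7. The product ring has five atoms: C2, C7, O8, S6 and C9. C9-S6 drops to a single bond, and C2-C7 drops to a double bond.

What would you expect from the structures alone? The forecaster reasoned that the trifluoromethyl group should pull electron density strongly through induction. It reasoned that a nucleophile should attach at the remote carbon C7, with negative charge building on C2. The forecaster judged that O8 would be the nucleophilic end of partner A and that C9 would be the electrophilic end. The forecaster concluded that O8-C7 should be further along than C9-C2 at the transition state. It guessed a distance for each of these bonds, and it expected O8-C7 to be the shorter one relative to its final value. The forecaster reasoned that the alkyne would be a stiff partner, and that the trifluoromethyl group and the chlorophenyl ring should help the step along. Then the forecaster guessed a height for the barrier.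

Now you go to the transition state. How long are the new bonds there? The optimised structure has 2.37 Å for C9-C2 and 1.96 Å for O8-C7 at the transition state. Take the carbon-carbon contact: the forecast of 2.35 Å for C9-C2 is 0.02 Å shorter than the calculated value and counts as a hit. The forecast of 2.05 Å for O8-C7 is 0.09 Å longer than the calculated value and counts as a hit. For scale, the path ends with C9-C2 at 1.52 Å at the product end of the path and O8-C7 at 1.34 Å.

How far has each bond come? You need the scale for that: charges are IAO charges and bond orders are Wiberg bond orders in the IAO basis, at B3LYP-D3(BJ)/def2-SVP. The new bonds show a C9-C2 bond order of 0.26 at the transition state and an O8-C7 bond order of 0.39. The bonds already present in the partners show a C9-S6 bond order of 1.33, a C2-C7 bond order of 2.44 and an O8-S6 bond order of 1.11. C9-C2 stands at 26% of its change in bond order, and O8-C7 stands at 33% of its change in bond order. Setting the two new bonds side by side, the blind forecast that O8-C7 would be further along than C9-C2 at the transition state has the numbers leaning in its favour: they put O8-C7 ahead, though not by enough on every measure for a firm call. The two forming bonds have made 30% of their change in bond order on average at the transition state, and this is an early transition state. The path runs in one stage.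

Which partner gives electrons on the way there? Partner A has given up 0.08 e of charge at the transition state, and partner B has taken up 0.08 e of charge at the transition state.

Now you turn to energies, and you need one convention for them: energies are given in enthalpy at ωB97M-V/def2-TZVP//B3LYP-D3(BJ)/def2-SVP in the gas phase, unless something else is named, and a barrier is counted from the complex of the two partners. What does it cost to bend each partner into shape? The electronic distortion energy of partner A at B3LYP-D3(BJ)/def2-SVP in the gas phase, 9.2 kcal/mol, is smaller than that of partner B, 11.8 kcal/mol. Against this cost stands an electronic interaction energy of -15.0 kcal/mol between the two distorted partners at the transition state at B3LYP-D3(BJ)/def2-SVP in the gas phase.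

How high is the barrier? The calculation gives a barrier in enthalpy above the complex of the two partners at ωB97M-V/def2-TZVP//B3LYP-D3(BJ)/def2-SVP in the gas phase that comes to 21.5 kcal/mol. The blind forecast of 17.0 kcal/mol for the barrier in enthalpy above the complex of the two partners at ωB97M-V/def2-TZVP//B3LYP-D3(BJ)/def2-SVP in the gas phase lies 4.5 kcal/mol under the calculated value.

And where does the step end? The path arrives at a -51.4 kcal/mol reaction energy in enthalpy between the minima at the two ends of the path at ωB97M-V/def2-TZVP//B3LYP-D3(BJ)/def2-SVP in the gas phase.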